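What does changing the aryl group on this ring do to the barrier for losing carbon dioxide?

Let's begin with the two drawings, `COc1ccc(-[c:7]2[n:6][s:2][c:4](=O)[o:9]2)cc1` and `O=[c:4]1[o:9][c:7](-c2ccccc2Cl)[n:6][s:2]1`. Each holds a five-membered ring. Going round it, we meet C7, N6, S2, C4 and O9. C4 also carries an oxygen outside the ring, and C7 carries the aryl group. Only that aryl group differs. One member has a methoxy group para to the ring carbon attached to C7, and the other has a chlorine on the position right next to that carbon. So the change sits directly on an atom that gives up a bond.

Now the step itself: `COc1ccc(-[c:7]2[n:6][s:2][c:4](=O)[o:9]2)cc1>>COc1ccc([C:7]#[N+:6][S-:2])cc1.O=[C:4]=[O:9]`. C7-O9 breaks and S2-C4 breaks. C4-O9 rises to a double bond, and C7-N6 is drawn as a triple bond in the product.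

From the structures alone, a forecaster reasoned that C7 would develop cationic character on parting from O9. It reasoned that the methoxy lone pair should feed electron density through the ring to C7. The forecaster expected the chlorine to pull electron density away from C7. It also expected the chlorine to twist the aryl ring out of the plane of the heterocycle. The forecaster expected the 4-methoxyphenyl member to have the lower barrier, and it guessed the size of the gap.

Energies are given in electronic energy at ωB97M-V/def2-TZVP//B3LYP-D3(BJ)/def2-SVP in the gas phase, unless something else is named, and a barrier is counted from the reactant at its lowest located minimum. On the direction of the effect, the blind forecast that the 4-methoxyphenyl member would have the lower barrier does not hold: the barrier in electronic energy above the reactant at its lowest located minimum at ωB97M-V/def2-TZVP//B3LYP-D3(BJ)/def2-SVP in the gas phase for the 4-methoxyphenyl member, 40.5 kcal/mol, is higher than that for the 2-chlorophenyl member, 38.3 kcal/mol. The blind forecast of 2.0 kcal/mol for the gap by which the 4-methoxyphenyl member would lie below the other, both barriers taken in electronic energy above the reactant at its lowest located minimum at ωB97M-V/def2-TZVP//B3LYP-D3(BJ)/def2-SVP in the gas phase, came out 4.2 kcal/mol too large. Stated directly from the calculation, the barrier in electronic energy above the reactant at its lowest located minimum at ωB97M-V/def2-TZVP//B3LYP-D3(BJ)/def2-SVP in the gas phase of the 4-methoxyphenyl member lies 2.2 kcal/mol above that of the 2-chlorophenyl member.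

Next, let's look inside each transition state. By bond order is meant the Wiberg bond order in the IAO basis, at B3LYP-D3(BJ)/def2-SVP. The two bonds to ask about are C7-O9, on the carbon bearing the varied group, and S2-C4, across the ring. At the transition state of the 4-methoxyphenyl member, C7-O9 is further along than S2-C4, and C7-O9 is further along than S2-C4 at the transition state of the 2-chlorophenyl member. Setting the members side by side, the two members are about the same in the mean share of their change in bond order that the two breaking bonds have made, the share of its change in bond order that C7-O9 has made, the share of its change in bond order that S2-C4 has made and the synchronicity, all at the transition state. As for the place of the saddle point on the path, the transition state is late in both members.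

The step ends with `O=C=O` and the open chain, `COc1ccc(C#[N+][S-])cc1` or `[S-][N+]#Cc1ccccc1Cl`, as separate molecules. For that end point, the reaction energy in electronic energy between the separate, relaxed molecules of the two sides at ωB97M-V/def2-TZVP//B3LYP-D3(BJ)/def2-SVP in the gas phase for the 4-methoxyphenyl member, 21.8 kcal/mol, is higher than that for the 2-chlorophenyl member, 17.9 kcal/mol.

One last look at the two barriers: the barrier in electronic energy above the reactant at its lowest located minimum at B3LYP-D3(BJ)/def2-SVP in the gas phase for the 4-methoxyphenyl member, 33.4 kcal/mol, is higher than that for the 2-chlorophenyl member, 31.0 kcal/mol.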